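How can one saddle point have several barriers, and how high is the barrier for this azide and this alkene?

Let us take it slowly and begin with the drawing: `C=C[N:5]=[N+:7]=[N-:3].N#CC[CH:2]=[CH2:1]>>C=C[N:5]1[N:7]=[N:3][CH2:1][C@@H:2]1CC#N`. In the azide, N5 carries the vinyl group, N7 stands in the middle of the chain, and N3 is the bare terminal nitrogen. In the alkene, C2 carries a methylene group bearing the cyano group, while C1 is the unsubstituted methylene end. Two bonds form: N5-C2 and N3-C1. N5-N7 drops to a single bond, and C2-C1 drops to a single bond. The product therefore has a ring of five atoms: N5, N7, N3, C1 and C2. The vinyl group and the cyano group appear unchanged in the product, and the formal charges drawn on N7 and N3 are gone. As drawn, from left to right, this step is a 1,3-dipolar cycloaddition of an azide to an alkene.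

Three questions are open now. How high is the saddle point between these two ends? From where is its height counted? What becomes of that height when the method for the energy changes?

Any number needs a convention. The setting, unless another is named: electronic energy, ωB97M-V/def2-TZVP//B3LYP-D3(BJ)/def2-SVP, the gas phase, with a barrier measured from the separated molecules. In that setting, the calculation gives a barrier of 19.2 kcal/mol at ωB97M-V/def2-TZVP//B3LYP-D3(BJ)/def2-SVP in the gas phase, in electronic energy, above the separated molecules.

Now the starting point. Two partners can also form a complex, and that minimum is a zero of its own. Move the count there, and the step has a barrier of 22.8 kcal/mol at ωB97M-V/def2-TZVP//B3LYP-D3(BJ)/def2-SVP in the gas phase, in electronic energy, above the complex of the two partners. The gap between the two zeros can be read at the level of the optimisation as well: counted from the complex of the two partners the barrier in electronic energy at B3LYP-D3(BJ)/def2-SVP in the gas phase is 5.2 kcal/mol higher than counted from the separated molecules. Keep basis-set superposition in mind: with a double-zeta basis, partners that sit close use each other's basis functions, so the complex and the saddle point both come out a few kcal/mol too low relative to the separated molecules.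

Next, leave the structures alone and recompute only their energies. The barrier in electronic energy above the separated molecules in the gas phase, always with the saddle point and the minima on both sides as optimised at B3LYP-D3(BJ)/def2-SVP, comes to 12.6 kcal/mol at B3LYP-D3(BJ)/def2-SVP, 16.5 kcal/mol at B3LYP-D3(BJ)/def2-TZVP, 16.9 kcal/mol at ωB97X-D/def2-SVP and 19.2 kcal/mol at ωB97M-V/def2-TZVP. Each entry can also be set against the geometry's own level. In electronic energy in the gas phase, the change from B3LYP-D3(BJ)/def2-SVP to B3LYP-D3(BJ)/def2-TZVP//B3LYP-D3(BJ)/def2-SVP raises the barrier, counted from the separated molecules, by 3.9 kcal/mol. A second shift belongs beside it: in electronic energy in the gas phase, the change from B3LYP-D3(BJ)/def2-SVP to ωB97X-D/def2-SVP//B3LYP-D3(BJ)/def2-SVP raises the barrier, counted from the separated molecules, by 4.3 kcal/mol.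

Where does the step lead? The path has a -22.2 kcal/mol reaction energy at B3LYP-D3(BJ)/def2-SVP in the gas phase, in electronic energy, between the minima at the two ends of the path. It also has a -25.9 kcal/mol reaction energy at ωB97M-V/def2-TZVP//B3LYP-D3(BJ)/def2-SVP in the gas phase, in electronic energy, between the minima at the two ends of the path.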